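`CC(C)[C:2](=[CH2:6])[CH2:4][B-:1](F)(F)[N+:9](C)=[CH2:8]>>CC(C)[C:2]([CH2:6][CH2:8][N:9](C)[B:1](F)F)=[CH2:4]`

`C[N+:9]([B-:1](F)(F)[CH2:4][C:2](c1cccc(C#N)c1)=[CH2:6])=[CH2:8]>>C[N:9]([B:1](F)F)[CH2:8][CH2:6][C:2](c1cccc(C#N)c1)=[CH2:4]`

Each of the two reactions drawn here, read from left to right, is a transfer of the allyl group from boron to the imine carbon within the adduct of an allylborane with an imine, over a ring of six, giving an aminoborane.

One group on one carbon separates the two structures: C2 carries an isopropyl group in the isopropyl member and a 3-cyanophenyl group, a benzene ring with a cyano group meta to the link, in the 3-cyanophenyl member. The rest of the two reactants is drawn alike. Boron, B1, holds two fluorines and the methylene carbon C4, and it is bonded to the imine nitrogen N9. That nitrogen carries a methyl group and a double bond to the methylene carbon C8. C4 is joined to C2, and C2 is double-bonded to the terminal methylene carbon C6. Boron bears a formal minus charge and nitrogen a formal plus charge. In both members the new bond C6-C8 forms and C4-B1 breaks. C2-C4 rises to a double bond, C6-C2 drops to a single bond, and N9-C8 drops to a single bond. B1, C4, C2, C6, C8 and N9 are the six atoms of the reacting ring. The changed group stands on C2, the middle carbon of the allyl unit. C2 keeps its three neighbours and lies next to both C6 and C4, the two carbons where a bond forms and a bond breaks. Each product is a neutral aminoborane: N9 holds B1, its methyl group and the chain through C8 and C6 to C2, and C2 ends in a terminal double bond to C4, with its isopropyl or 3-cyanophenyl group in place.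

A gap is called only where it is larger than 1.0 kcal/mol; the level and the medium stay the same throughout: B3LYP-D3(BJ)/def2-SVP, in the gas phase; the geometries come from B3LYP-D3(BJ)/def2-SVP for both kinds of energy, the harmonic frequencies from the same level; for either member a barrier is the height above the reactant at its lowest located minimum; to get the zero-point-corrected energy, the harmonic vibrations' zero-point energy is added to the electronic energy. Each member's transition state is a boat; the chair paths are not compared here.

In electronic energy, the isopropyl member has a barrier of 10.8 kcal/mol and the 3-cyanophenyl member one of 13.6 kcal/mol; between the two lies a gap of 2.8 kcal/mol, the isopropyl member being the lower.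

In the zero-point-corrected energy the barrier is 11.0 kcal/mol for the isopropyl member and 13.6 kcal/mol for the 3-cyanophenyl member; between the two lies a gap of 2.6 kcal/mol, the isopropyl member being the lower.

Between electronic energy and the zero-point-corrected energy the two barriers move by +0.2 kcal/mol (the isopropyl member) and 0.0 kcal/mol (the 3-cyanophenyl member); the 3-cyanophenyl member's barrier less the isopropyl member's makes a gap of +2.8 kcal/mol before the change and of +2.6 kcal/mol after, a move of 0.2 kcal/mol.

Across 101 counted pairs of 97 reactions in this class, the same change of the kind of energy moves a barrier by 0.3 kcal/mol in the median and a pair's gap by 0.1 kcal/mol, sizes without sign; eight of ten gaps move by 0.2 kcal/mol or less; among the 71 pairs with a called gap in electronic energy the order is the same in the zero-point-corrected energy for 69, the other way round for none and too close to call for 2; this pair is one of those counted.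

For a further pair of this class, carry the gap over from electronic energy to the zero-point-corrected energy unchanged and allow 0.2 kcal/mol, which covers eight cases of ten; a barrier by itself moves by 0.3 kcal/mol in the median, at least twice as far as a gap (0.1 kcal/mol); what is counted is what the change of the kind of energy does to a pair's gap, not the error of the harmonic treatment.

This pair's own move of the gap, 0.2 kcal/mol, lies within the 0.2 kcal/mol that covers eight cases of ten; the pair's order holds: the isopropyl member has the lower barrier in electronic energy and in the zero-point-corrected energy.

How often such an estimate holds was counted on some computed cases of the class; for further cases it may hold less often.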